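A: Bonds to make and break in `c1ccc(C[C:7](=[O:4])[N-:2][N+:9]#[C:3]c2ccccc2)cc1>>c1ccc(C[c:7]2[o:4][c:3](-c3ccccc3)[n:9][n:2]2)cc1`: C3-O4 forms, and the drawn structures show no bond that breaks.

B: Which atoms does C3 hold on the left of the arrow?

A: C3 bears the phenyl group and is triple-bonded to N9, which carries a formal plus charge. N9 is bonded to N2, which carries a formal minus charge, and N2 is bonded to the carbonyl carbon C7.

B: And the oxygen that has to reach C3?

A: O4 is the carbonyl oxygen on C7, and C7 also bears the benzyl group. Read along the connections, O4, C7, N2, N9 and C3 make a chain of five atoms, so a bond between its two ends closes a ring.

B: What becomes of the bonds inside that chain?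

A: Write the product with localised double bonds. C7-O4 drops to a single bond. N2-C7 rises to a double bond. C3-N9, triple as drawn on the left, drops to a double bond.

B: And the formal charges on the two nitrogens?

A: Both are gone, and the product as drawn carries no formal charge on any atom. The two nitrogens stay bonded to each other, and the ring holds them beside one oxygen and two carbons.

B: What happens at the substituents?

A: The phenyl group stays on C3 and the benzyl group stays on C7, so each of the two ring carbons of the product bears one of them.

B: How high is the climb from the left of the arrow?

A: Energies are electronic, at B3LYP-D3(BJ)/def2-SVP; the barrier is counted from the minimum at the reactant end of the path; each number in a solvent rests on single points at the gas-phase geometries and is set against the gas phase; 0.5 kcal/mol or less counts as about the same. The calculation gives the ring closure a barrier of 6.3 kcal/mol in the gas phase.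

B: Acetonitrile raises the barrier by 1.4 kcal/mol in the conductor-like model and raises it by 1.4 kcal/mol in SMD.

A: Toluene raises the barrier by 0.7 kcal/mol in the conductor-like model and raises it by 1.1 kcal/mol in SMD.

B: In the conductor-like model the barrier comes out 0.7 kcal/mol higher in acetonitrile than in toluene.

A: By charge is meant the IAO charge. The labelled atoms are C3, the carbon bearing the phenyl group, O4, the carbonyl oxygen, C7, the carbonyl carbon, and the two nitrogens N2 and N9, and at them C3-O4 forms, C7-O4 drops to a single bond, N2-C7 rises to a double bond and C3-N9 drops to a double bond.

B: Signs aside, the labelled atoms bear about as much charge at the transition state as at the reactant end of the path.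

A: Take 100 steps computed alike whose labelled atoms bear about as much charge, signs aside, at the transition state: acetonitrile in the conductor-like model lowers the barrier in 46 of them, leaves it about the same in 36 and raises it in 18; this step is among the 18 with the higher barrier; in SMD acetonitrile raises this step's barrier.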